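`CC(=O)O[CH2:4][CH2:6][Se@:7](C)=[O:8]`

The bonds H4-O8, H4-C4 and C6-Se7 are the ones to make and break in `CC(=O)O[CH2:4][CH2:6][Se@:7](C)=[O:8]>>CC(=O)O[CH:4]=[CH2:6].C[Se:7][OH:8]`. As drawn, from left to right, this step is a selenoxide syn elimination. The reactant `CC(=O)O[CH2:4][CH2:6][Se@:7](C)=[O:8]` is an acetate ester whose ester oxygen is bonded to C4, a methylene carbon; C4 is bonded to C6, another methylene carbon, and C6 carries Se7. Se7 bears a methyl group and O8, and it is a stereocentre as drawn. The product side holds two separate molecules. One, `[CH2:6]=[CH:4]OC(C)=O`, is vinyl acetate, with the ester oxygen on the alkene carbon C4 and with C6 as the methylene end. The other, `C[Se:7][OH:8]`, is a selenium compound in which Se7 carries the methyl group and a hydroxyl group made of O8 and the former H4. H4 passes from C4 to O8: H4-C4 breaks and H4-O8 is the new bond. C6-Se7 breaks as well. C4-C6 rises to a double bond, and Se7-O8 drops to a single bond. One set of geometries, optimised at B3LYP-D3(BJ)/def2-SVP, serves both levels; electronic energies in the gas phase are used throughout; a reaction energy is the difference between the separate, relaxed molecules of the two sides. This step's reaction energy is 2.2 kcal/mol at M06-2X/def2-TZVP and 2.7 kcal/mol at ωB97M-V/def2-TZVP, a shift of +0.5 kcal/mol. Among the 99 steps counted for this class, the median shift is +1.0 kcal/mol, with eight of ten between +0.6 kcal/mol and +1.4 kcal/mol; this step, one of those counted, lies under that span. As to a further step of the class, the class's rule gives that step's reaction energy at ωB97M-V/def2-TZVP as the one at M06-2X/def2-TZVP plus 1.0 kcal/mol, give or take 0.4 kcal/mol, as far as that span reaches from the median; that margin is on the change of level alone. For this step the rule yields 2.2 kcal/mol plus 1.0 kcal/mol, that is 3.2 kcal/mol, against 2.7 kcal/mol at ωB97M-V/def2-TZVP; the two values lie 0.5 kcal/mol apart, outside the margin.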